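`C/[C:9](O)=[C:5](O)\[C:3](N)=[C:6](/C)O`

Start with the bonds. C9-C6 has to be made, and no bond has to be broken outright; what has to happen besides is a change of order in C5-C9, C5-C3 and C3-C6. Write the reaction down and read it with me: `C/[C:9](O)=[C:5](O)\[C:3](N)=[C:6](/C)O>>C[C:9]1(O)[C:5](O)=[C:3](N)[C:6]1(C)O`. A class here gathers steps in which the same bonds change; in this step a carbon-carbon bond forms, a carbon-carbon single bond becomes a double bond and two carbon-carbon double bonds become single bonds; its fellow members are steps that start from one molecule, from a public data set, recomputed here. The sorting looks at the changing bonds and at which of them share an atom, at nothing beyond in the molecule; the members hold up to 10 non-hydrogen atoms.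

What is the reactant? You are looking at two carbon-carbon double bonds joined through a single bond: C5-C9 and C3-C6 are the double bonds, and C5-C3 is the single bond between them. That makes C9 and C6 the two ends of a unit of four carbons. What sits on those four atoms? Each end, C9 and C6, bears a methyl group and a hydroxyl group. Of the two inner atoms, C5 bears a hydroxyl group and C3 an amino group. Is there a formal charge anywhere? There is none, on either side of the arrow.

What happens to the bonds, then? The two ends join: C9-C6 forms. C5-C9 drops to a single bond, C3-C6 drops to a single bond, and C5-C3 rises to a double bond. At the saddle point the reacting atoms form a ring of four atoms.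

And what is new in the product? It is an isomer of the reactant with a four-membered carbon ring, whose one double bond lies between C5 and C3. C9 and C6 are now ring carbons with four single bonds each.

Geometries from B3LYP-D3(BJ)/def2-SVP; on them electronic energies in the gas phase, barriers from the minimum at the reactant end of the path. Between B3LYP/def2-SVP and B3LYP-D3(BJ)/def2-SVP this step's barrier moves by -0.6 kcal/mol: from 36.2 kcal/mol to 35.6 kcal/mol. That move has a median of -0.5 kcal/mol in its class (388 steps computed alike) and runs from -1.2 kcal/mol to +0.1 kcal/mol in eight of ten: this step lies inside that span. The class's median move is small, -0.5 kcal/mol, so it is the allowance that counts; what carries over to a next step computed alike is the barrier at B3LYP/def2-SVP plus the class's median, with an allowance of 0.7 kcal/mol, as an estimate of the barrier at B3LYP-D3(BJ)/def2-SVP: in the class itself that held for eight of ten or more of the steps. If nothing is added, this step's barrier at B3LYP/def2-SVP is 0.6 kcal/mol off the one at B3LYP-D3(BJ)/def2-SVP; with the median added the sum reads 35.7 kcal/mol and misses by 0.1 kcal/mol: within the allowance. This step belongs to the 388 steps counted.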